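Which bonds have to be made and which broken in `C[C:5]#[N+:7][S-:4].C1C[C:8](=[O:6])C1>>C[C:5]1=[N:7][S:4][O:6][C:8]12CCC2`?

As drawn, from left to right, this step is a 1,3-dipolar cycloaddition of a nitrile sulfide to a carbonyl group. This way round is one of two ways in which these two partners could add; calculation alone does not settle which way such partners take in an experiment.

Two bonds are made: C5-C8 forms and S4-O6 forms. No bond is broken outright. C5-N7 is triple on the left and double on the right; C8-O6 is double on the left and single on the right.

What sits at the reacting atoms? In the nitrile sulfide `C[C:5]#[N+:7][S-:4]`, C5 bears a methyl group, N7 carries the formal positive charge and S4 the formal negative charge. In the ketone `C1C[C:8](=[O:6])C1`, C8 stands in a four-membered ring, between two methylene groups.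

What does the product hold? In `C[C:5]1=[N:7][S:4][O:6][C:8]12CCC2`, a five-membered ring runs through C5, N7, S4, O6 and C8, and neither N7 nor S4 has a formal charge. C8 is the spiro atom shared by this ring and the four-membered ring.

Each barrier stands above the separated molecules; barriers are told in electronic energy, at B3LYP-D3(BJ)/def2-SVP; the structures are the gas-phase ones throughout, and a solvent model is laid on them in single-point calculations. In the gas phase this step's barrier is 17.5 kcal/mol; in a conductor-like polarizable continuum model of acetonitrile it is 21.9 kcal/mol, and the shift is +4.4 kcal/mol. Taking the 49 counted steps of the class together, the shift of the barrier has +3.8 kcal/mol as its median and +2.1 kcal/mol to +5.4 kcal/mol as the span of eight in ten; this step does not belong to those counted and lies within that span; most steps with a note of their own were left out of such counts, and so was this one. With a further step of the class in view, its barrier in the gas phase plus 3.8 kcal/mol stands for the one in the conductor-like model of acetonitrile; the margin that goes with the estimate is 1.7 kcal/mol (so far does the span reach from its median); the margin speaks of the shift alone and leaves open whether the continuum model is right. This step's barrier by the rule is 17.5 kcal/mol plus 3.8 kcal/mol, which is 21.3 kcal/mol, beside 21.9 kcal/mol computed in the conductor-like model of acetonitrile; the gap, 0.6 kcal/mol, lies inside the margin; without the 3.8 kcal/mol of the rule the gap is 4.4 kcal/mol.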